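Bonds to break and make in `CC(C)C[C:4]1=[C:5](C#N)[C@@H:8]2O[C@H:7]1[CH:6]=[CH:1]2>>CC(C)C[C:4]#[C:5]C#N.o1[cH:8][cH:1][cH:6][cH:7]1`: C8-C5 and C7-C4 break, and no pair of atoms gets a link it lacked on the left.

The step drawn here, read from left to right, is a retro-Diels-Alder loss of an alkyne from a 7-oxanorbornadiene to a furan.

Left side, one molecule, a bicycle. Its six carbons C4, C5, C8, C1, C6 and C7 make a six-membered ring, and one oxygen spans that ring between C7 and C8. Those two are the bridgeheads, each with one hydrogen. C7 is also joined to C4 and C6; C8 is also joined to C5 and C1. The ring has two double bonds, one between C4 and C5, one between C6 and C1. C4 carries an isobutyl group through its methylene end, and C5 carries the cyano group.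

Right side, two molecules. One is the alkyne, an open chain made of the C4 and C5 unit with its two groups; C4-C5 rises to a triple bond. The other is furan, a five-membered ring of the oxygen, C8, C1, C6 and C7. In that ring C8-C1 rises to a double bond, C6-C7 rises to a double bond, and C1-C6 drops to a single bond.

The geometries come from B3LYP-D3(BJ)/def2-SVP and stay the same at both levels; each reaction energy is taken between the separate, relaxed molecules of the two sides; electronic energies in the gas phase are used throughout. For this step the calculation gives a reaction energy of 2.9 kcal/mol at B3LYP/def2-SVP and of 12.2 kcal/mol at B3LYP-D3(BJ)/def2-SVP: the reaction energy shifts by +9.3 kcal/mol. Over 242 counted steps of this class, shifts run from +5.5 kcal/mol to +10.2 kcal/mol in eight cases of ten, with a median of +7.0 kcal/mol; this step, one of those counted, lies inside that span. For a further step of this class, the class's rule gives its reaction energy at B3LYP-D3(BJ)/def2-SVP as the one at B3LYP/def2-SVP plus 7.0 kcal/mol, give or take 3.2 kcal/mol (how far the span above reaches from its median); what the margin covers is the shift's spread among the counted steps, not the error of either level. Applied to this step, the rule turns 2.9 kcal/mol into 9.9 kcal/mol (plus 7.0 kcal/mol); at B3LYP-D3(BJ)/def2-SVP the calculation gives 12.2 kcal/mol, 2.3 kcal/mol away, inside the margin.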